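`CC(C)(C)[CH:2]=[N+:7]=[N-:5].CC(=O)[C:6]#[CH:9]`

Let me name the bonds. C2-C9 forms. N5-C6 forms. These are the two new bonds, and nothing breaks outright. The partners are `CC(C)(C)[CH:2]=[N+:7]=[N-:5]` and `CC(=O)[C:6]#[CH:9]`. The product is `CC(=O)[C:6]1=[CH:9][C@@H:2](C(C)(C)C)[N:7]=[N:5]1`.

I read the atoms off the drawings. C2 is the carbon of the diazo compound that carries the tert-butyl group. It is joined to N7, and N7 is joined to the terminal N5. In the alkyne, C9 is the terminal carbon with its hydrogen. C6 is the inner carbon, and it bears the acetyl group. I pair them up: C2 goes to C9, and N5 goes to C6. The chain C2, N7, N5 closes onto the pair C6, C9, so the reacting atoms make a ring of five. Within that ring, C2-N7 drops to a single bond. C9-C6, drawn as a triple bond, is a double bond in the product. I leave N7-N5 alone.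

Now my questions. Where on the path does the transition state lie? How high is it? Do the two new bonds change together, or one after the other? I answer none of them yet. I walk the path from the reactant end.

I need conventions for that walk. For the energies: unless something else is named, an energy here is an electronic energy at B3LYP-D3(BJ)/def2-SVP in the gas phase, and a barrier is counted from the complex of the two partners. For the bonds: charges are IAO charges and bond orders are Wiberg bond orders in the IAO basis.

My opening stop is near the top of the climb. I look at the two gaps that have to close, the one at the tert-butyl carbon and the one at the terminal nitrogen. In the calculation, 24% into the stretch of the path in which the bonds change, the electronic energy at B3LYP-D3(BJ)/def2-SVP in the gas phase stands at 11.3 kcal/mol above the complex of the two partners; C2-C9 is 2.24 Å long (bond order 0.27), N5-C6 is 2.60 Å long (0.12).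

How high is the top itself? The computed path has an 11.7 kcal/mol barrier in electronic energy above the complex of the two partners at B3LYP-D3(BJ)/def2-SVP in the gas phase. A second functional on the same geometries yields a 13.1 kcal/mol barrier in electronic energy above the complex of the two partners at ωB97M-V/def2-TZVP//B3LYP-D3(BJ)/def2-SVP in the gas phase. And where is that top? I find that the transition state comes at 30% of the stretch of the path in which the bonds change.

Next I move on toward the product side. I keep my eye on the same two contacts. I want the length and the bond order of each, side by side, and the energy that goes with them. At this stop, 75% into the stretch of the path in which the bonds change, the electronic energy at B3LYP-D3(BJ)/def2-SVP in the gas phase stands at 17.8 kcal/mol below the complex of the two partners; C2-C9 is 1.57 Å long (bond order 0.95), N5-C6 is 1.98 Å long (0.64).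

That leaves the question of sequence. Which of the two new bonds changes ahead of the other? I commit to the computed order: along the path N5-C6 lags behind C2-C9.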